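`CC(C)[C:4]([C:8](C)=[C:9](C)[CH3:6])=[O:1]`

Look first at what both reactions share. Each starts from a ketone: C4 carries the double bond to O1, C4 is joined to C8, C8 is double-bonded to C9, and C9 carries the methyl carbon C6, which holds H6. Here is the isopropyl member, drawn as a reaction: `CC(C)[C:4]([C:8](C)=[C:9](C)[CH3:6])=[O:1]>>CC(C)/[C:4](=[C:8](\C)[C:9](C)=[CH2:6])[OH:1]`. And here is the 3-fluorophenyl member: `C[C:9]([CH3:6])=[C:8](C)[C:4](c1cccc(F)c1)=[O:1]>>C[C:9](=[CH2:6])/[C:8](C)=[C:4](/c1cccc(F)c1)[OH:1]`.

What happens to these atoms? Read it off the drawings. H6 moves from C6 to O1, H6-O1 forms and H6-C6 breaks. Along the chain, C6-C9 rises to a double bond, C9-C8 drops to a single bond, C8-C4 rises to a double bond and C4-O1 drops to a single bond. The product carries a hydroxyl group on C4.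

So what has been changed? One group only, the group on C4: isopropyl in one member, 3-fluorophenyl in the other. Where does that put it relative to the reacting atoms? It stands on neither C6 nor O1, the two atoms that hold H6 at either end. It stands one bond from O1, on an atom whose bonds to O1 and C8 both change in the drawings.

That leaves you with three open questions. What does this swap do to the barrier? What do the forming and breaking bonds look like at each transition state? And where does the step end?

Take the barrier to begin with. Here the level is ωB97M-V/def2-TZVP//B3LYP-D3(BJ)/def2-SVP in the gas phase, energies are told in electronic energy and a barrier is measured from the reactant at its lowest located minimum, save where something else is named. Now the comparison: going from the isopropyl member to the 3-fluorophenyl member raises the barrier in electronic energy above the reactant at its lowest located minimum at ωB97M-V/def2-TZVP//B3LYP-D3(BJ)/def2-SVP in the gas phase by 2.2 kcal/mol, from 29.6 kcal/mol to 31.8 kcal/mol.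

On to the transition states, one member at a time. The charges are IAO charges and the bond orders are of Wiberg's kind, in the IAO basis, at B3LYP-D3(BJ)/def2-SVP. The group sits on C4, beside O1. The bond to ask about next is H6-O1, and then H6-C6. Has either of them got ahead of the other in the isopropyl member? In the calculation, H6-C6 and H6-O1 are about equally far along at the transition state of the isopropyl member. Now you turn to the other member, with its ring on C4: at the transition state of the 3-fluorophenyl member, H6-C6 and H6-O1 are about equally far along.

Where on the path does each saddle point stand? The transition state is central in both members. And if you set the two side by side, atom by atom, in distances and charges? The two members are about the same in the H6-O1 distance, the H6-C6 distance, the charge on H6, the charge on C6 and the charge on O1, all at the transition state.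

Now the end of the step, the product with its hydroxyl group. Here the computed comparison runs: the reaction energy in electronic energy between the reactant and the product, each at its lowest located minimum at ωB97M-V/def2-TZVP//B3LYP-D3(BJ)/def2-SVP in the gas phase for the isopropyl member, 9.9 kcal/mol, and that for the 3-fluorophenyl member, 10.6 kcal/mol, are about the same.

One comparison remains, for you to set beside the one you met at the start: the barrier in electronic energy above the reactant at its lowest located minimum at B3LYP-D3(BJ)/def2-SVP in the gas phase for the 3-fluorophenyl member, 27.8 kcal/mol, is higher than that for the isopropyl member, 26.1 kcal/mol.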